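In the reaction as drawn, `O=[c:6]1[o:3][n:1][c:4](-[c:9]2cccc(C3CCC3)c2)[o:7]1>>O=[C:6]=[O:3].c1cc(C2CCC2)c[c:9]([N:1]=[C:4]=[O:7])c1`, C4 carries an aryl group through C9, and C6 carries an exocyclic carbonyl oxygen. As drawn, from left to right, this step is a loss of carbon dioxide from a dioxazolone to an isocyanate (the Lossen type). The reactant, `O=[c:6]1[o:3][n:1][c:4](-[c:9]2cccc(C3CCC3)c2)[o:7]1`, is a five-membered ring of two carbons, two oxygens and one nitrogen, with a phenyl substituent on one ring carbon; that phenyl bears a cyclobutyl group meta to the point of attachment. Around the ring the atoms run C6, O3, N1, C4, O7 and back to C6. Thus C6 is bonded to both ring oxygens and to the exocyclic oxygen, O3 links C6 to N1, and O7 links C6 to C4. N1 bears no substituent: its neighbours are O3 and C4. C4 is bonded to N1, O7 and C9. Three bonds break and one forms. N1-O3 breaks, which opens the ring between the nitrogen and an oxygen, and C6-O7 breaks, which separates C6, O3 and the exocyclic oxygen from the rest of the molecule. C9-C4 breaks and C9-N1 forms, so the aryl group passes from the ring carbon to the neighbouring nitrogen. C4-O7 rises to a double bond, and O3-C6 rises to a double bond. In `c1cc(C2CCC2)c[c:9]([N:1]=[C:4]=[O:7])c1`, N1 now bears the aryl group and C4 stands between N1 and the terminal O7; in `O=[C:6]=[O:3]`, C6 bears O3 and the former exocyclic oxygen. The bonds within the phenyl ring and the cyclobutyl group stay as drawn on both sides. Gas phase, electronic energies, barriers from the reactant at its lowest located minimum; the geometries come from B3LYP-D3(BJ)/def2-SVP. Between M06-2X/def2-TZVP and ωB97M-V/def2-TZVP this step's barrier moves by -4.7 kcal/mol: from 49.8 kcal/mol to 45.1 kcal/mol. That move has a median of -4.2 kcal/mol in its class (132 steps computed alike) and runs from -4.8 kcal/mol to -3.6 kcal/mol in eight of ten: this step lies inside that span. A next step of this class computed alike: its barrier at M06-2X/def2-TZVP plus the class's median, give or take 0.6 kcal/mol, is what to expect at ωB97M-V/def2-TZVP: it held in eight of ten or more of these steps. Held against this step: the sum, 45.6 kcal/mol, lies 0.5 kcal/mol from the barrier at ωB97M-V/def2-TZVP, 45.1 kcal/mol: inside the allowance.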